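Seeing `CO/[CH:9]=[CH:5]\[CH:4]=[CH2:3].N#C[C:7]#[CH:6]>>CO[C@@H:9]1[CH:5]=[CH:4][CH2:3][C:7](C#N)=[CH:6]1`, the forecaster thought of a methoxy group pushing electrons into the chain at one end and a cyano group pulling them out of the alkyne. It expected this pairing to polarize both molecules.

As drawn, from left to right, this step is a Diels-Alder reaction with an alkyne as the dienophile.

Partner A is `[CH2:3]=[CH:4]/[CH:5]=[CH:9]\OC`, which bears C3, C4, C5 and C9, and partner B is `[CH:6]#[C:7]C#N`, which bears C6 and C7. What can be read off the structures themselves? Two bonds must form, C3-C7 and C9-C6, and the product `CO[C@@H:9]1[CH:5]=[CH:4][CH2:3][C:7](C#N)=[CH:6]1` holds a ring of six atoms. The methoxy group stands on C9 and the cyano group on C7. Within that ring C3-C4 drops to a single bond, C5-C9 drops to a single bond, C7-C6 drops from a triple to a double bond, and C4-C5 rises to a double bond.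

How long should the two new bonds be at the transition state? The forecaster reasoned that C3 would be the nucleophilic end of partner A and C6 the electrophilic end of partner B. It judged that C9 and C6 would be the two most polarized ends. The forecaster expected C9-C6 to be the short bond and C3-C7 the long one.

How high should the barrier be? The forecaster reasoned that an alkyne would react less readily than a comparable alkene. It argued that the methoxy and cyano pairing would still bring the barrier down through a favourable frontier orbital interaction. It assumed that joining two molecules would add an entropic penalty on top of the electronic barrier.

Where on the path should the transition state lie? The forecaster judged that the step would be strongly exothermic. It concluded that the transition state should be early, with long forming bonds.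

Now to the calculation, and to the shape of the step. The path runs in one stage, and the saddle point has a single imaginary frequency of 471i cm-1. At that saddle point the reacting atoms form a ring of six atoms. C3-C7 makes up 46% of the stretching of the two forming bonds in the imaginary mode, and C9-C6 makes up 55% of the stretching of the two forming bonds in the imaginary mode.

What are the distances there? The optimised structure gives C3-C7 measuring 2.41 Å at the transition state. The forecast of 2.55 Å for C3-C7 proved 0.14 Å too long, which counts as a hit. Across the other gap the geometry has C9-C6 measuring 2.18 Å. The forecast of 2.10 Å for C9-C6 proved 0.08 Å too short, which counts as a hit. The closed ring has C3-C7 measuring 1.51 Å at the product end of the path and C9-C6 measuring 1.51 Å.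

How high is the climb? The level is M06-2X/def2-TZVP//B3LYP-D3(BJ)/def2-SVP in the gas phase, the energies are given in free energy (harmonic, 1 atm) and a barrier is counted from the separated molecules, unless something else is named. Across the whole step the calculation sets a reaction energy of -42.7 kcal/mol in free energy (harmonic, 1 atm) between the separate, relaxed molecules of the two sides at M06-2X/def2-TZVP//B3LYP-D3(BJ)/def2-SVP in the gas phase. The electronic surface shows a barrier that comes to 16.2 kcal/mol in electronic energy above the separated molecules at B3LYP-D3(BJ)/def2-SVP in the gas phase. Keeping the structures of the saddle point and of the minima on both sides as B3LYP-D3(BJ)/def2-SVP gave them, the barrier in free energy (harmonic, 1 atm) above the separated molecules in the gas phase is 29.6 kcal/mol at B3LYP-D3(BJ)/def2-SVP, 31.9 kcal/mol at M06-2X/6-31G(d), 27.8 kcal/mol at PBE0-D3(BJ)/def2-SVP, 35.5 kcal/mol at ωB97X-D/6-311+G(d,p) and 35.0 kcal/mol at M06-2X/def2-TZVP. The blind forecast of 25.0 kcal/mol for the barrier in free energy (harmonic, 1 atm) above the separated molecules at M06-2X/def2-TZVP//B3LYP-D3(BJ)/def2-SVP in the gas phase proved 10.0 kcal/mol too low.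

What goes into the climb? The electronic distortion energy of partner A at B3LYP-D3(BJ)/def2-SVP in the gas phase, 18.3 kcal/mol, is larger than that of partner B, 14.8 kcal/mol. Set against those costs stands an electronic interaction energy of -16.8 kcal/mol between the two distorted partners at the transition state at B3LYP-D3(BJ)/def2-SVP in the gas phase.

Which pair of orbitals lies closer? Partner A has the HOMO of partner A at -5.6 eV at B3LYP-D3(BJ)/def2-SVP and the LUMO of partner A at -0.6 eV at B3LYP-D3(BJ)/def2-SVP. Partner B has the HOMO of partner B at -8.6 eV at B3LYP-D3(BJ)/def2-SVP and the LUMO of partner B at -1.7 eV at B3LYP-D3(BJ)/def2-SVP. The gap from the HOMO of partner A to the LUMO of partner B at B3LYP-D3(BJ)/def2-SVP, 3.9 eV, is smaller than the gap from the HOMO of partner B to the LUMO of partner A at B3LYP-D3(BJ)/def2-SVP, 8.1 eV.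

What of charge and bonding at the saddle point? By bond order is meant the Wiberg bond order in the IAO basis, by charge the IAO charge, at B3LYP-D3(BJ)/def2-SVP. Partner A has given up 0.20 e of charge at the transition state, and partner B has taken up 0.20 e of charge at the transition state.

The forming bonds show C3-C7 with a bond order of 0.25 at the transition state and C9-C6 with a bond order of 0.35. Within partner A the structure has C4-C5 with a bond order of 1.37, C3-C4 with a bond order of 1.56 and C5-C9 with a bond order of 1.40. Partner B shows C7-C6 with a bond order of 2.36.

C3-C7 has made 25% of its change in bond order, and C9-C6 has made 34% of its change in bond order. On average the two forming bonds stand at 30% of their change in bond order.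

The blind forecast that the transition state would be early holds: the transition state is early.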